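Seeing the two structures, the forecaster thought first of which would feed electrons to which.

The step as drawn is `C/[N+:2]([CH2-:3])=[CH:5]\C.C[C:4]#[C:1]c1ccco1>>C[N:2]1[CH2:3][C:4](C)=[C:1](c2ccco2)[C@H:5]1C`. As drawn, from left to right, this step is a 1,3-dipolar cycloaddition of an azomethine ylide to an alkyne. Partner A is `[CH2-:3]/[N+:2](C)=[CH:5]/C`, which bears N2, C3 and C5, and partner B is `C[C:4]#[C:1]c1ccco1`, which bears C1 and C4. In partner A, N2 carries the positive charge and a methyl group and stands double-bonded to C5, which bears a methyl group of its own; C3 is a methylene carbon with the negative charge. In partner B, C4 bears a methyl group, C1 bears a furan ring, and the two are triple-bonded. The drawing closes a ring of five atoms, N2, C3, C4, C1 and C5, by joining C3 to C4 and C5 to C1.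

What should the barrier be? The forecaster reasoned that the ylide partner A would be rich in electrons and would use its high occupied orbital to attack the empty orbital of partner B. It thought the furan ring a weak activator of the triple bond, and it expected that empty orbital to lie not especially low. Such a pairing should give a barrier above those of strongly electron-poor partners and below those of unactivated neutral pairs.

What should the transition state look like? The forecaster argued that unsubstituted C3 would be the more nucleophilic end of the ylide, so its bond to C4 should be the shorter at the transition state. C5-C1 would join two substituted carbons and would ask C1 to bend more, so it should stay the longer. The forecaster reasoned that turning a triple bond and a reactive ylide into two sigma bonds and a stable ring should release much energy; that should place the transition state early.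

Now to the height of the saddle point. Unless something else is named, an energy here is an electronic energy at ωB97M-V/def2-TZVP on geometries from B3LYP-D3(BJ)/def2-SVP in the gas phase and a barrier is counted from the separated molecules. In the calculation the step has a barrier that comes to 2.8 kcal/mol in electronic energy above the complex of the two partners at ωB97M-V/def2-TZVP//B3LYP-D3(BJ)/def2-SVP in the gas phase. The same saddle point carries a barrier that comes to -2.8 kcal/mol in electronic energy above the separated molecules at ωB97M-V/def2-TZVP//B3LYP-D3(BJ)/def2-SVP in the gas phase. The blind forecast of 14.0 kcal/mol for the barrier in electronic energy above the separated molecules at ωB97M-V/def2-TZVP//B3LYP-D3(BJ)/def2-SVP in the gas phase proved 16.8 kcal/mol too high. The separated molecules first bind to a complex that lies 5.6 kcal/mol below them; the saddle point lies above that complex and below the separated molecules: hence the minus sign.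

And the step as a whole? It ends with a reaction energy of -91.6 kcal/mol in electronic energy between the separate, relaxed molecules of the two sides at ωB97M-V/def2-TZVP//B3LYP-D3(BJ)/def2-SVP in the gas phase.

What do the frontier orbitals of the two partners look like? The calculation places the HOMO of partner A at -3.9 eV at B3LYP-D3(BJ)/def2-SVP and the LUMO of partner B at -0.6 eV at B3LYP-D3(BJ)/def2-SVP. The gap from the HOMO of partner A to the LUMO of partner B at B3LYP-D3(BJ)/def2-SVP, 3.3 eV, is smaller than the gap from the HOMO of partner B to the LUMO of partner A at B3LYP-D3(BJ)/def2-SVP, 6.0 eV.

What does it cost each partner to take up its shape at the saddle point? The electronic distortion energy of partner A at B3LYP-D3(BJ)/def2-SVP in the gas phase, 3.0 kcal/mol, is smaller than that of partner B, 5.3 kcal/mol. Set against that cost is an electronic interaction energy of -14.0 kcal/mol between the two distorted partners at the transition state at B3LYP-D3(BJ)/def2-SVP in the gas phase.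

Next come the two new bonds at the saddle point, beginning with the one from the methylene end. The optimised structure has C3-C4 measuring 2.45 Å at the transition state. The forecast of 2.20 Å for C3-C4 proved 0.25 Å too short. At the other end of the dipole the calculation has C5-C1 measuring 2.69 Å. The forecast of 2.45 Å for C5-C1 proved 0.24 Å too short. The finished ring has C3-C4 measuring 1.52 Å at the product end of the path and C5-C1 measuring 1.54 Å.

Bond orders are Wiberg bond orders in the IAO basis, at B3LYP-D3(BJ)/def2-SVP. What do they say of the saddle point? The two new bonds stand at a bond order of 0.21 for C3-C4 at the transition state and a bond order of 0.12 for C5-C1. The bonds of the old framework stand at a bond order of 1.39 for C5-N2, a bond order of 2.51 for C1-C4 and a bond order of 1.29 for C3-N2.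

How far along the way is that? C3-C4 stands at 18% of its change in bond order, and C5-C1 stands at 11% of its change in bond order. The two forming bonds have made 15% of their change in bond order on average, with a synchronicity of 0.75 at the transition state. Along the path the bonds change in one stage. The blind forecast that the transition state would be early holds: this is an early transition state.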